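Bond to make, bonds to break, in `CC(C)[C:6](C)([CH3:9])[N+:1](C)(C)[O-:4]>>CC(C)[C:6](C)=[CH2:9].C[N:1](C)[OH:4]`: H9-O4 forms, H9-C9 breaks, C6-N1 breaks. The step drawn here, read from left to right, is a Cope elimination.

The reactant `CC(C)[C:6](C)([CH3:9])[N+:1](C)(C)[O-:4]` is one neutral molecule with formal charges on two neighbouring atoms: positive on N1, negative on O4. N1 bears two methyl groups, O4 and C6. O4 is bonded to N1 alone. C6 is a quaternary carbon: besides N1 it bears an isopropyl group, a methyl group and C9. C9 is itself a methyl carbon, and H9 is one of its three hydrogens. Along the drawn bonds, the way from O4 to H9 runs through N1, C6 and C9. The other methyl group on C6 and the isopropyl group also carry hydrogens on carbons next to C6; the step as drawn takes H9 from C9. Two molecules come out. One is the alkene `[CH2:9]=[C:6](C)C(C)C`: C9-C6 rises to a double bond, and C9 is now a terminal methylene. The other is the hydroxylamine `C[N:1](C)[OH:4]`: N1 carries no formal charge, and O4 now bears the former H9.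

Geometries from B3LYP-D3(BJ)/def2-SVP; on them electronic energies in the gas phase, barriers from the reactant at its lowest located minimum. 12.9 kcal/mol at B3LYP/def2-SVP, 14.2 kcal/mol at B3LYP-D3(BJ)/def2-SVP: this step's barrier moves by +1.3 kcal/mol between the two. The median move among 81 steps of its class computed alike is +0.7 kcal/mol; eight of ten are found in the span from -0.2 kcal/mol to +1.6 kcal/mol: this step lies inside that span. The median move of the class, +0.7 kcal/mol, falls short of the allowance in size, so the allowance weighs more; for a next step computed alike expect the barrier at B3LYP-D3(BJ)/def2-SVP within 0.9 kcal/mol of its barrier at B3LYP/def2-SVP plus the class's median: it held in eight of ten or more of these steps. The bare distance between this step's two barriers is 1.3 kcal/mol; once the median is added the distance is 0.6 kcal/mol (the sum: 13.6 kcal/mol): within the allowance. This step is itself among the 81 steps counted. B3LYP-D3(BJ)/def2-SVP puts this step's barrier too low: on the same geometries ωB97M-V/def2-TZVP gives 23.4 kcal/mol.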